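As drawn, the reacting atoms carry few groups: in the methyl member, `C[C:9]([CH:2]=[CH2:5])=[CH2:6].N#C[C:8]#[CH:4]>>C[C:9]1=[CH:2][CH2:5][C:8](C#N)=[CH:4][CH2:6]1`, the cyano group stands on C8 of the alkyne `[CH:4]#[C:8]C#N`, and C4 bears only hydrogen. The diene `[CH2:5]=[CH:2][C:9](=[CH2:6])C` has its methyl group on C9, an internal carbon bonded to C2 and to C6. The new bonds C5-C8 and C6-C4 form at the methylene ends of the diene, and a six-membered ring closes. C2-C9 rises to a double bond, while C5-C2 and C9-C6 each drop to a single bond and C4-C8 drops from a triple to a double bond. C9 takes part in neither new bond but stands next to C6, which does. The second member, the diene `[CH2:5]=[CH:2][C:9](=[CH2:6])C[Si](C)(C)C` with the same alkyne, differs in that one group: a (trimethylsilyl)methyl group stands on C9 in place of the methyl group, with silicon one carbon removed from C9.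

The forecaster reasoned that a group on an internal carbon should do little at the forming bonds, and it concluded that electronics would decide the comparison. It reasoned that the (trimethylsilyl)methyl group would be a much stronger donor to the diene than the methyl group. The forecaster argued that the electrons of the carbon-silicon bond would mix with the occupied pi orbital of the diene and push it upward. It expected a smaller gap to the empty orbital of the cyano alkyne and a stronger stabilising interaction at the transition state. The forecaster concluded that the (trimethylsilyl)methyl diene would have the lower barrier, and it guessed a size for the difference.

Unless something else is named, barriers are counted from the separated molecules and given in electronic energy, in the gas phase, at ωB97M-V/def2-TZVP//B3LYP-D3(BJ)/def2-SVP. The blind forecast that the (trimethylsilyl)methyl member would have the lower barrier holds: the barrier in electronic energy above the separated molecules at ωB97M-V/def2-TZVP//B3LYP-D3(BJ)/def2-SVP in the gas phase for the methyl member, 19.9 kcal/mol, is higher than that for the (trimethylsilyl)methyl member, 18.1 kcal/mol. Between the two members, the barrier in electronic energy above the separated molecules at ωB97M-V/def2-TZVP//B3LYP-D3(BJ)/def2-SVP in the gas phase of the (trimethylsilyl)methyl member lies 1.8 kcal/mol below that of the methyl member. The blind forecast of 1.5 kcal/mol for the gap by which the (trimethylsilyl)methyl member would lie below the other, both barriers taken in electronic energy above the separated molecules at ωB97M-V/def2-TZVP//B3LYP-D3(BJ)/def2-SVP in the gas phase, came out 0.3 kcal/mol too small, which counts as a hit.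

The change sits on C9, next to C6. The bond to look at is C6-C4, with C5-C8 beside it. Charges are IAO charges and bond orders are Wiberg bond orders in the IAO basis, at B3LYP-D3(BJ)/def2-SVP. At the transition state of the methyl member, C5-C8 is less advanced than C6-C4, and C6-C4 is further along than C5-C8 at the transition state of the (trimethylsilyl)methyl member. On the position along the path, the transition state is early in both members. The two members are about the same in the share of its change in bond order that C5-C8 has made, the share of its change in bond order that C6-C4 has made, the charge on C5, the charge on C6, the charge on C8 and the charge on C4, all at the transition state.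

The step ends in `CC1=CCC(C#N)=CC1` for the methyl member and in `C[Si](C)(C)CC1=CCC(C#N)=CC1` for the (trimethylsilyl)methyl member. For these two end points, the reaction energy in electronic energy between the separate, relaxed molecules of the two sides at ωB97M-V/def2-TZVP//B3LYP-D3(BJ)/def2-SVP in the gas phase for the methyl member, -68.9 kcal/mol, and that for the (trimethylsilyl)methyl member, -69.2 kcal/mol, are about the same. For comparison, the barrier in electronic energy above the separated molecules at B3LYP-D3(BJ)/def2-SVP in the gas phase for the (trimethylsilyl)methyl member, 10.7 kcal/mol, is lower than that for the methyl member, 13.3 kcal/mol.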